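`COc1ccc([C:6]2=[C:1](Cl)[C@@H:2]3CC[C@H:8]2[C:4]3=[O:7])cc1`

A para-methoxyphenyl group stands on C6 and a chlorine atom on C1, the two ends of the ring double bond, in the reaction as drawn: `COc1ccc([C:6]2=[C:1](Cl)[C@@H:2]3CC[C@H:8]2[C:4]3=[O:7])cc1>>COc1ccc([C:6]2=[CH:8]CC[CH:2]=[C:1]2Cl)cc1.[C-:4]#[O+:7]`. As drawn, from left to right, this step is a cheletropic loss of carbon monoxide from a cyclic ketone to a diene. The ketone is a bridged bicycle of seven ring carbons. Its carbonyl carbon C4 forms the one-atom bridge and is double-bonded to O7. C4 is bonded to the two bridgehead carbons, C2 and C8, and each of these bears one hydrogen. C2 is attached to C1, and C8 to C6. Two methylene groups form the remaining bridge between C2 and C8. The two bonds that break are C2-C4 and C8-C4. C4 and O7 make up the second product, carbon monoxide, drawn with a formal negative charge on C4 and a formal positive charge on O7. C4-O7 rises to a triple bond. C2-C1 and C6-C8 each rise to a double bond, and C1-C6 drops to a single bond. C8, C6, C1 and C2 are the four carbons of the diene. The ring of the diene product has six members, two of them the methylene groups. Barriers are heights above the reactant at its lowest located minimum; one level serves throughout, B3LYP-D3(BJ)/def2-SVP, and the energies are electronic; the geometries are those optimised in the gas phase, and a solvent model enters by single-point energies on them. This step has a barrier of 38.4 kcal/mol in a conductor-like polarizable continuum model of acetonitrile and one of 39.5 kcal/mol in the SMD (solvation model based on density) continuum model of acetonitrile; that makes a shift of +1.1 kcal/mol. Among the steps counted for the class, 453 in all, the barrier shifts by a median of +1.3 kcal/mol, in eight of ten steps by +1.0 kcal/mol to +2.1 kcal/mol; this step, itself counted, lies within that span. For a further step that belongs to this class, add 1.3 kcal/mol to its barrier in the conductor-like model of acetonitrile to estimate the one in the SMD model of acetonitrile; the margin that goes with the estimate is 0.8 kcal/mol (so far does the span reach from its median); what the margin covers is the shift's spread among the counted steps, not a model's error; the margin of this class is larger than half of its median shift (0.8 kcal/mol against 1.3 kcal/mol): in eight of ten counted steps the barrier shifts the same way, by +1.0 kcal/mol at one end and +2.1 kcal/mol at the other. For the step at hand, 38.4 kcal/mol plus 1.3 kcal/mol gives 39.7 kcal/mol; the barrier computed in the SMD model of acetonitrile is 39.5 kcal/mol, so that 0.2 kcal/mol lies between the two, inside the margin; without the 1.3 kcal/mol of the rule the gap is 1.1 kcal/mol.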